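`CC(C)[C:3]#[N+:4][O-:2].C/[CH:7]=[CH:9]/Br`

An isopropyl group sits on C3, the carbon end of the nitrile oxide `CC(C)[C:3]#[N+:4][O-:2]`, and N4 is the one other atom bonded to C3. In this molecule C3 is triple-bonded to N4, which carries a formal positive charge, and N4 is single-bonded to O2, which carries a formal negative charge. The atoms C3, N4 and O2 form an unbranched chain, with O2 at its end and no further group on N4 or O2. The partner, `C/[CH:7]=[CH:9]/Br`, is an alkene whose two carbons, C7 and C9, each carry one hydrogen and one other group. C7 bears a methyl group and C9 bears a bromine atom, and these two groups stand on opposite sides of the double bond, as the (E) drawing shows. The two molecules combine as `CC(C)[C:3]#[N+:4][O-:2].C/[CH:7]=[CH:9]/Br>>CC(C)[C:3]1=[N:4][O:2][C@@H:7](C)[C@@H:9]1Br`. In this step the new bonds C3-C9 and O2-C7 form, C3-N4 drops to a double bond, and C9-C7 drops to a single bond. The reacting atoms C3, N4, O2, C7 and C9 form a ring of five atoms at the transition state. The product, `CC(C)[C:3]1=[N:4][O:2][C@@H:7](C)[C@@H:9]1Br`, is an isoxazoline, uncharged as drawn, with a ring of five atoms. In that ring C3 is double-bonded to N4, and N4 is single-bonded to O2. The isopropyl group stays on C3, which is now a ring carbon. The methyl group stays on C7, the ring carbon bonded to O2. The bromine atom stays on C9, the ring carbon bonded to C3, so bromine and isopropyl stand on neighbouring ring atoms. C7 and C9 are both stereocentres in the product, each drawn with a defined configuration and each still carrying one hydrogen.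
A card of this reaction's class is counted over 30 reactions that we have computed ourselves, each with a path that joins its two ends; each is, as drawn, a 1,3-dipolar cycloaddition of a nitrile oxide to an alkene; all of them pair a nitrile oxide with an (E)-1,2-disubstituted alkene, come from parent structures in which the group on the nitrile oxide's carbon and the (E) group across the double bond from the methyl group are varied, and have 9 to 11 non-hydrogen atoms in all. The level is ωB97M-V/def2-TZVP//B3LYP-D3(BJ)/def2-SVP in the gas phase, the energies are electronic, and a barrier counts from the separated molecules. Eight of ten barriers of the card lie between 8.8 kcal/mol and 14.7 kcal/mol; the median is 11.7 kcal/mol. As an estimate for a member left out, the median of the others has a mean absolute error of 2.4 kcal/mol; for 43% of the members it lies within two kcal/mol. This reaction's own estimate, made without it, is 11.4 kcal/mol. The calculation gives a barrier of 13.3 kcal/mol. Among the card's barriers this one lies inside the span that holds eight of ten. The estimate came out 1.9 kcal/mol too low, a miss about as large as the card's mean error of 2.4 kcal/mol. At the saddle point, C3-C9 measures 2.12 Å to 2.23 Å in eight of ten of the card's reactions, 2.20 Å by the card's estimate and 2.19 Å in the calculation; O2-C7 measures 2.19 Å to 2.61 Å in eight of ten of the card's reactions, 2.39 Å by the card's estimate and 2.30 Å in the calculation. As judged by how far its bonds have changed, the saddle point is early.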